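Two bonds have to be made and one broken in `C[C:2]#[CH:8].CC(=O)OC[S:4][OH:9]>>CC(=O)OC[S@@:4]([C:2](C)=[CH2:8])=[O:9]`: C8-H9 and C2-S4 form, and O9-H9 breaks. The alkyne `[CH:8]#[C:2]C` offers C2, the carbon that bears the methyl group, and the terminal carbon C8; the sulfenic acid `CC(=O)OC[S:4][OH:9]` offers S4, joined to O9, which carries H9. In the same step, H9 passes from O9 to C8, S4 takes up C2, and O9 stays on S4 in the product `[CH2:8]=[C:2](C)[S@@:4](=[O:9])COC(C)=O`. C8-C2 drops to a double bond, and S4-O9 rises to a double bond. As drawn, from left to right, this step is a syn addition of a sulfenic acid to an alkyne over five centres, giving the vinyl sulfoxide.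

How high is the barrier of this saddle point? Does one number answer that, or does the answer change with the kind of energy, with the level of theory and with the medium? Which way does each change go, and by how much?

What follows is electronic energy at ωB97M-V/def2-TZVP on geometries from B3LYP-D3(BJ)/def2-SVP in the gas phase, with each barrier counted from the separated molecules, wherever nothing else is named. The step faces a barrier that comes to 19.7 kcal/mol in electronic energy above the separated molecules at ωB97M-V/def2-TZVP//B3LYP-D3(BJ)/def2-SVP in the gas phase. Zero-point energy enters next, and the step then has a barrier that comes to 17.8 kcal/mol in electronic energy with zero-point energy above the separated molecules at ωB97M-V/def2-TZVP//B3LYP-D3(BJ)/def2-SVP in the gas phase. Enthalpy brings a barrier that comes to 17.3 kcal/mol in enthalpy above the separated molecules at ωB97M-V/def2-TZVP//B3LYP-D3(BJ)/def2-SVP in the gas phase. The passage to free energy brings a barrier that comes to 29.1 kcal/mol in free energy (harmonic, 1 atm) above the separated molecules at ωB97M-V/def2-TZVP//B3LYP-D3(BJ)/def2-SVP in the gas phase.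

The treatment of low modes after Grimme places the entropy of each vibration between that of a harmonic oscillator and that of a free rotor, closer to the rotor the softer the vibration, and leaves zero-point energy and enthalpy harmonic. With that treatment the step has a barrier that comes to 29.5 kcal/mol in free energy (low modes after Grimme, 1 atm) above the separated molecules at ωB97M-V/def2-TZVP//B3LYP-D3(BJ)/def2-SVP in the gas phase. The standard state is the remaining choice. Changing it yields a barrier that comes to 27.2 kcal/mol in free energy (harmonic, 1 M) above the separated molecules at ωB97M-V/def2-TZVP//B3LYP-D3(BJ)/def2-SVP in the gas phase. Beside this stands a barrier that comes to 27.7 kcal/mol in free energy (low modes after Grimme, 1 M) above the separated molecules at ωB97M-V/def2-TZVP//B3LYP-D3(BJ)/def2-SVP in the gas phase.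

The geometries can also stay fixed while the electronic method changes. Taken level after level on the same structures (the saddle point and the minima on both sides, from B3LYP-D3(BJ)/def2-SVP), the barrier in electronic energy above the separated molecules in the gas phase reads 13.6 kcal/mol at B3LYP-D3(BJ)/def2-SVP, 15.0 kcal/mol at B3LYP-D3(BJ)/def2-TZVP, 19.2 kcal/mol at M06-2X/6-31G(d), 12.2 kcal/mol at PBE0-D3(BJ)/def2-TZVP and 19.7 kcal/mol at ωB97M-V/def2-TZVP. Each value can be set against the level that produced the geometries. Keeping the functional and enlarging the basis set gives one comparison: set against B3LYP-D3(BJ)/def2-SVP, B3LYP-D3(BJ)/def2-TZVP//B3LYP-D3(BJ)/def2-SVP raises the barrier, counted from the separated molecules, by 1.4 kcal/mol; both barriers are in electronic energy in the gas phase. Two other functionals, each with its own basis set, supply the remaining comparisons. Set against B3LYP-D3(BJ)/def2-SVP, PBE0-D3(BJ)/def2-TZVP//B3LYP-D3(BJ)/def2-SVP lowers the barrier, counted from the separated molecules, by 1.4 kcal/mol; both barriers are in electronic energy in the gas phase. Set against B3LYP-D3(BJ)/def2-SVP, M06-2X/6-31G(d)//B3LYP-D3(BJ)/def2-SVP raises the barrier, counted from the separated molecules, by 5.6 kcal/mol; both barriers are in electronic energy in the gas phase.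

Two solvents, each in two continuum models, are the last variation. For the first solvent, going from the gas phase to a conductor-like polarizable continuum model of acetonitrile at B3LYP-D3(BJ)/def2-SVP, in electronic energy, moves the barrier, counted from the separated molecules, by 0.4 kcal/mol: the two values count as about the same. In its second model, going from the gas phase to the SMD (solvation model based on density) continuum model of acetonitrile at B3LYP-D3(BJ)/def2-SVP, in electronic energy, raises the barrier, counted from the separated molecules, by 1.2 kcal/mol. For the second solvent, going from the gas phase to a conductor-like polarizable continuum model of toluene at B3LYP-D3(BJ)/def2-SVP, in electronic energy, moves the barrier, counted from the separated molecules, by 0.4 kcal/mol: the two values count as about the same. In its second model, going from the gas phase to the SMD (solvation model based on density) continuum model of toluene at B3LYP-D3(BJ)/def2-SVP, in electronic energy, raises the barrier, counted from the separated molecules, by 1.1 kcal/mol.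

Where does the step lead? The path ends with a reaction energy of -13.3 kcal/mol in electronic energy between the minima at the two ends of the path at B3LYP-D3(BJ)/def2-SVP in the gas phase. The step delivers a reaction energy of -18.9 kcal/mol in electronic energy between the minima at the two ends of the path at ωB97M-V/def2-TZVP//B3LYP-D3(BJ)/def2-SVP in the gas phase.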